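At the reactant end of the path stand two molecules. One is `Brc1ccc(-c2nncnn2)cc1`, a six-membered ring of four nitrogen atoms and two carbon atoms with a bromophenyl group on one of the carbons. The other is `C#CC`, an alkyne with a methyl group on one of its triply bonded carbons. The step as drawn, with labels on the reacting atoms, is `Brc1ccc(-[c:4]2[n:2][n:3][cH:11][n:6][n:1]2)cc1.C[C:7]#[CH:8]>>C[C:7]1=[CH:8][C@@H:11]2[N:3]=[N:2][C@@:4]1(c1ccc(Br)cc1)[N:1]=[N:6]2`. The step drawn here, read from left to right, is a Diels-Alder reaction of an azine with an alkyne.

The labels show how the partners meet. The ring runs C4, N2, N3, C11, N6, N1 and back to C4, which places C4 and C11 opposite each other. C4 bears the bromophenyl group and C11 a hydrogen. In the alkyne, C7 bears the methyl group and C8 a hydrogen. Two bonds form as drawn, C4-C7 and C11-C8. In the drawn product, C4 and C11 are linked by three two-atom bridges, made up of N1 and N6, N2 and N3, and C7 and C8. C7-C8 drops to a double bond, N1-N6 and N2-N3 each rise to a double bond, and C4-N1, C4-N2, N6-C11 and N3-C11 each drop to a single bond.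

By bond order is meant the Wiberg bond order in the IAO basis, by charge the IAO charge. The drawing leaves open the position of the transition state, its height and the sequence of the two new bonds. Unless something else is named, an energy here is an electronic energy at B3LYP-D3(BJ)/def2-SVP in the gas phase and a barrier is counted from the complex of the two partners.

The distances to follow are those between C4 and C7 and between C11 and C8. Once 25% of the stretch of the path in which the bonds change lies behind, the electronic energy at B3LYP-D3(BJ)/def2-SVP in the gas phase has come to 17.3 kcal/mol above the complex of the two partners; C4-C7 measures 2.56 Å (bond order 0.12), C11-C8 measures 2.18 Å (0.23).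

Where does the transition state lie? 38% of the stretch of the path in which the bonds change lies before the transition state. How high does the energy stand there? The calculation arrives at a barrier of 19.9 kcal/mol at B3LYP-D3(BJ)/def2-SVP in the gas phase, in electronic energy, above the complex of the two partners. Beside it stands a barrier of 22.9 kcal/mol at ωB97M-V/def2-TZVP//B3LYP-D3(BJ)/def2-SVP in the gas phase, in electronic energy, above the complex of the two partners. Is this transition state early or late? Early or late is judged here by the bond orders: on average the two forming bonds have come 31% of their way at the transition state (early under 40%, late over 60%), which makes it early; the place on the way, in per cent of the stretch, is a second measure.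

Which of the two, C4-C7 or C11-C8, has come further at the transition state? At the transition state, C4-C7 is less advanced than C11-C8. And over the whole stretch, do the two bonds change together or one after the other? Along the path C4-C7 lags behind C11-C8. Where is each of them half changed? C11-C8 is half changed at 44% of the stretch of the path in which the bonds change, and C4-C7 is half changed at 63% of that stretch. Along the path the bonds change in one stage.

Attention now returns to C4 with C7 and to C11 with C8. Once 75% of the stretch of the path in which the bonds change lies behind, the electronic energy at B3LYP-D3(BJ)/def2-SVP in the gas phase has come to 0.9 kcal/mol below the complex of the two partners; C4-C7 measures 2.01 Å (bond order 0.64), C11-C8 measures 1.58 Å (0.91). From the point at 75% of that stretch the energy has 27.5 kcal/mol yet to fall to the minimum at the product end of the path. The step as drawn carries a -28.4 kcal/mol reaction energy at B3LYP-D3(BJ)/def2-SVP in the gas phase, in electronic energy, between the minima at the two ends of the path.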